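`O=[c:1]1[o:4][c:2](-c2ccncc2)[n:7][s:6]1>>O=[C:1]=[O:4].c1cc([C:2]#[N+:7][S-:6])ccn1`

`COc1ccc(-[c:2]2[n:7][s:6][c:1](=O)[o:4]2)cc1>>COc1ccc([C:2]#[N+:7][S-:6])cc1.O=[C:1]=[O:4]`

Each of the two reactions drawn here, read from left to right, is a loss of carbon dioxide from a 1,3,4-oxathiazol-2-one to a nitrile sulfide.

The single change between the two structures is the aryl group on C2: the 4-pyridyl member has a pyridine ring there, attached through the carbon opposite its ring nitrogen, and the 4-methoxyphenyl member has a benzene ring with a methoxy group opposite the point of attachment. Everything else in the drawings is shared, so the rest of these notes covers both. The reactant is a five-membered heterocycle with one exocyclic carbonyl oxygen. Going round the ring: C1, O4, C2, N7, S6, and back to C1. C1 carries the carbonyl oxygen and C2 carries the aryl group. Two bonds break: C2-O4 and S6-C1. No new bond between separate atoms is drawn. C1-O4 rises to a double bond, and C2-N7 rises to a triple bond. The changed group sits directly on a reacting atom: C2 is one end of the breaking C2-O4 bond. The group's own atoms take part in no drawn bond change. C1, O4 and the carbonyl oxygen end up as carbon dioxide. The other product is the nitrile sulfide, a chain of aryl group, C2, N7 and S6, drawn with a positive charge on N7 and a negative charge on S6.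

For either member a barrier is the height above the reactant at its lowest located minimum; no lower barrier is named where the two lie within 1.0 kcal/mol; the energies in both media rest on the geometries optimised in the gas phase; all barriers here are electronic energies from one level, B3LYP-D3(BJ)/def2-SVP.

The barriers in the gas phase are 34.8 kcal/mol for the 4-pyridyl member and 33.4 kcal/mol for the 4-methoxyphenyl member; the gap is 1.4 kcal/mol, and the lower barrier is the 4-methoxyphenyl member's.

For the 4-pyridyl member the barrier in a conductor-like polarizable continuum model of acetonitrile is 34.3 kcal/mol, for the 4-methoxyphenyl member it is 31.4 kcal/mol, a gap of 2.9 kcal/mol with the 4-methoxyphenyl member as the lower.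

With the change of medium the 4-pyridyl member's barrier moves by -0.5 kcal/mol and the 4-methoxyphenyl member's by -2.0 kcal/mol; the gap between the two, counted as the 4-methoxyphenyl member's barrier less the 4-pyridyl member's, changes from -1.4 kcal/mol to -2.9 kcal/mol, by 1.5 kcal/mol.

Over 189 counted pairs, made of 157 reactions of this class, a barrier's move has a median size of 1.1 kcal/mol, a gap's move one of 0.5 kcal/mol, and eight of ten gaps move by no more than 1.3 kcal/mol; where the gap is called in the gas phase, in 73 pairs, the order holds in the conductor-like model of acetonitrile in 51, turns in none and is too close to call in 22; the count takes in this pair too.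

For a further pair of this class, the gap in the conductor-like model of acetonitrile is estimated as the gap in the gas phase, plus or minus 1.3 kcal/mol in eight cases of ten; a single barrier is another matter: its median move, 1.1 kcal/mol, is at least twice the gap's, 0.5 kcal/mol; these numbers leave aside how near the continuum model comes to the truth.

With 1.5 kcal/mol, the move of this pair's gap lies beyond the allowance of 1.3 kcal/mol; and the order stands: the lower barrier is the 4-methoxyphenyl member's in the gas phase and in the conductor-like model of acetonitrile.

How often such an estimate holds was counted on some computed cases of the class; for further cases it may hold less often.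

B3LYP-D3(BJ)/def2-SVP puts the gas-phase barriers too low: on the same geometries ωB97M-V/def2-TZVP gives 43.1 kcal/mol for the 4-pyridyl member and 40.5 kcal/mol for the 4-methoxyphenyl member.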